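`CC(=O)/[CH:3]=[N+:4](/C)[O-:6].FC(F)C[C:7]#[CH:1]`

Five atoms make up the ring in which the bonds change at the saddle point: C3, N4, O6, C1 and C7. They come from two molecules, and the step as drawn is `CC(=O)/[CH:3]=[N+:4](/C)[O-:6].FC(F)C[C:7]#[CH:1]>>CC(=O)[C@@H:3]1[N:4](C)[O:6][CH:1]=[C:7]1CC(F)F`. As drawn, from left to right, this step is a 1,3-dipolar cycloaddition of a nitrone to an alkyne.

Start with the left side of the scheme: C3 carries a hydrogen and an acetyl group and is double-bonded to N4. N4 has the positive charge and bears a methyl group and O6, and O6 has the negative charge. In the other molecule, C1 is the end of the triple bond and carries a hydrogen, while C7 carries a short chain ending in a carbon with two fluorines. Two bonds form, C3-C7 and O6-C1. C3-N4 drops to a single bond. C7-C1 is triple on the left and double on the right. The product is a ring of five atoms, with the acetyl group on C3 and the fluorinated chain on C7.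

The saddle point and the minima on both sides were optimised at B3LYP-D3(BJ)/def2-SVP in the gas phase. The saddle point is s-trans: the carbonyl group on C3 has its oxygen on the side of its bond to C3 away from the double bond C3-N4. Every other level here is a single point on those structures. How high is the barrier for this step, and by how much does the number differ from one level to another? Unless something else is named, barriers are counted from the separated molecules and given in electronic energy, in the gas phase, at B3LYP-D3(BJ)/def2-SVP.

First, the single point that changes only the basis set. Going from B3LYP-D3(BJ)/def2-SVP to B3LYP-D3(BJ)/def2-TZVP//B3LYP-D3(BJ)/def2-SVP, in electronic energy in the gas phase, raises the barrier, counted from the separated molecules, by 6.0 kcal/mol. The next level brings in another functional and another basis set at once. Going from B3LYP-D3(BJ)/def2-SVP to M06-2X/6-31G(d)//B3LYP-D3(BJ)/def2-SVP, in electronic energy in the gas phase, raises the barrier, counted from the separated molecules, by 1.1 kcal/mol. The last level has a third functional, with the basis set of the first single point. Going from B3LYP-D3(BJ)/def2-SVP to ωB97M-V/def2-TZVP//B3LYP-D3(BJ)/def2-SVP, in electronic energy in the gas phase, raises the barrier, counted from the separated molecules, by 4.9 kcal/mol.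

Those are the shifts, and now come the barriers themselves. Level after level on the same structures (the saddle point and the minima on both sides, from B3LYP-D3(BJ)/def2-SVP), the barrier in electronic energy above the separated molecules in the gas phase reads 6.1 kcal/mol at B3LYP-D3(BJ)/def2-SVP, 12.1 kcal/mol at B3LYP-D3(BJ)/def2-TZVP, 7.2 kcal/mol at M06-2X/6-31G(d) and 11.0 kcal/mol at ωB97M-V/def2-TZVP.

What about the whole step, from the separate molecules to the product? The starting level has a reaction energy of -48.8 kcal/mol at B3LYP-D3(BJ)/def2-SVP in the gas phase, in electronic energy, between the separate, relaxed molecules of the two sides. Next comes a reaction energy of -40.8 kcal/mol at B3LYP-D3(BJ)/def2-TZVP//B3LYP-D3(BJ)/def2-SVP in the gas phase, in electronic energy, between the separate, relaxed molecules of the two sides. The following single point brings a reaction energy of -55.0 kcal/mol at M06-2X/6-31G(d)//B3LYP-D3(BJ)/def2-SVP in the gas phase, in electronic energy, between the separate, relaxed molecules of the two sides. The remaining one brings a reaction energy of -50.3 kcal/mol at ωB97M-V/def2-TZVP//B3LYP-D3(BJ)/def2-SVP in the gas phase, in electronic energy, between the separate, relaxed molecules of the two sides.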